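`[Au+:6]<-1(<-[P:4](c2c(cccc2)-c2c(cccc2OC)OC)(C2CCCCC2)C2CCCCC2)<-[C:1](C[NH:2][C:5](=[O:3])CC(=[O:8])N[C@H](C(O)=O)CC(=O)O)#[CH:7]1`

Two groups sit next to the metal, a phosphine bonded through P4 and a terminal alkyne held side-on through C1 and C7: `[Au+:6]<-1(<-[P:4](c2c(cccc2)-c2c(cccc2OC)OC)(C2CCCCC2)C2CCCCC2)<-[C:1](C[NH:2][C:5](=[O:3])CC(=[O:8])N[C@H](C(O)=O)CC(=O)O)#[CH:7]1>>[Au:6](<-[P:4](C1CCCCC1)(c1ccccc1-c1c(OC)cccc1OC)C1CCCCC1)/[CH:7]=[C:1]1/[O:3][C:5](=[NH+:2]C1)CC(=[O:8])N[C@H](C(O)=O)CC(=O)O`. At the start Au6 bears a dimethoxybiphenylyl dicyclohexylphosphine. A neural network potential named OrbMol v2 provided energies and coordinates. The alkyne carbon C1 carries a methylene group bonded to an amide nitrogen, and that nitrogen bears H2 and the carbonyl carbon C5, whose oxygen is O3. The step is the attack of an amide oxygen on an alkyne bound to gold. In the drawing C1-O3 forms while Au6-C1 breaks. The ring that results has five members: C1, O3, C5, the nitrogen and the methylene carbon. In the product Au6 is bonded to C7 alone, and H2 sits on the ring nitrogen. Beyond C5 the chain runs through a methylene group to a second amide, with carbonyl oxygen O8, and ends in an amino acid unit with two carboxylic acid groups. This is one step of the cycle, from a complex taken as formed. The complex bears one positive charge in all, and the counterion was left out.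

The forecaster had the drawing, the kind of step, the method and a note on the starting form, and no number. The forecaster took the gold cation as a strong activator of the alkyne, tempered only somewhat by the electron-rich phosphine. It reasoned that gold would slide towards the terminal carbon C7, leaving positive character on the internal carbon C1 and inviting a five-membered closure by O3. With a good neutral nucleophile on a short tether, it judged the saddle point early and the barrier modest, the cost coming from lost contact between amide and cation and from ring strain. It looked for clear exothermicity, as a pi complex gave way to a gold-vinyl sigma bond and a new carbon-oxygen bond, with the charge spread over the ring and H2 able to reach O8 through a six-membered contact. At the transition state it pictured the forming bond still long and the gold-carbon contact already stretched, with gold moving ahead of bond formation.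

How far has the new bond formed at the top? C1-O3 runs from 1.95 Å at the top to 1.48 Å at the finish; for C1-O3 in the transition state the guess came to 2.08 Å, 0.13 Å too long. Au6-C1 stands at 2.77 Å at the top, against 2.34 Å at the outset and 2.98 Å at the finish; the guess of 2.58 Å for Au6-C1 at the transition state lay 0.19 Å too short. Au6-C7 goes from 2.23 Å at the outset to 2.11 Å at the top and to 2.06 Å at the finish, and the angle P4-Au6-C7 is 172° at the top and 176° at the finish. C7-C1 measures 1.26 Å at the top, against 1.22 Å at the outset and 1.31 Å at the finish, and at the top O3-C5 is 1.24 Å; it is 1.21 Å at the outset and 1.29 Å at the finish. OrbMol v2 aims to copy ωB97M-V/def2-TZVPD, and a small network trained at this level on similar steps corrected its electronic energies. H2···O8 is 2.3 Å at the outset, 2.4 Å at the top and 2.0 Å at the finish. What does the step cost? The zero is the starting form, in gas-phase electronic energy. The step carries a 9.9 kcal/mol barrier. The path was followed from one initial conformer. The guess for the barrier, 10.0 kcal/mol, proved 0.1 kcal/mol too high. The second minimum sits 1.2 kcal/mol below the first, which leaves a barrier that comes to 11.1 kcal/mol for the way back. The guess for the end minus the start, -14.0 kcal/mol, turned out 12.8 kcal/mol too low.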